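Both paths in this case begin from one reactant, `C[C@@H:3]1[C:5](=O)[CH:7]=[C:8]1C1CCCC1`. It is a four-membered ring that holds a ketone carbon, a carbon bearing the methyl group and one hydrogen, and two carbons joined by a double bond, one with a hydrogen and the other with the cyclopentyl group. In the labels used here, C3 bears the methyl group, C5 the oxygen, C7 the hydrogen and C8 the cyclopentyl group. Around the ring, C3 is bonded to C5, C5 to C7, C7 to C8, and C8 back to C3.

The two paths also share their bond changes. As drawn, C5-C3 breaks and the ring opens to a chain. In the same step, C7-C8 drops to a single bond, C5-C7 rises to a double bond, and C8-C3 rises to a double bond. The chain thus ends in C5, doubly bonded to both C7 and oxygen. The Z-alkene path is written `C[C@@H:3]1[C:5](=O)[CH:7]=[C:8]1C1CCCC1>>C/[CH:3]=[C:8](/C1CCCC1)[CH:7]=[C:5]=O`, and the E-alkene path is written `C[C@@H:3]1[C:5](=O)[CH:7]=[C:8]1C1CCCC1>>C/[CH:3]=[C:8](\C1CCCC1)[CH:7]=[C:5]=O`.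

The fork lies in the products, and each path takes its name from the alkene it forms: `C/[CH:3]=[C:8](\[CH:7]=[C:5]=O)C1CCCC1` on the Z-alkene path and `C/[CH:3]=[C:8](/[CH:7]=[C:5]=O)C1CCCC1` on the E-alkene path. In both products, C3 carries the methyl group and a hydrogen, while C8 carries the cyclopentyl group and C7. The two drawings differ in the arrangement of these groups around the double bond C8-C3. The atoms are connected identically, and the difference between the paths is one of stereochemistry alone.

Several questions are open. Where on its path does each transition state stand? How high is each barrier? Do the two transition states differ at the breaking bond C5-C3, or in the charges on its two carbons? And where does each product lie relative to the reactant?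

For the description of the saddle points, the bond orders are of Wiberg's kind, in the IAO basis and the charges are IAO charges, at B3LYP-D3(BJ)/def2-SVP. As for their position, the transition state is central in both paths.

Energies come next. The setting, unless another is named: electronic energy, ωB97M-V/def2-TZVP//B3LYP-D3(BJ)/def2-SVP, the gas phase; a barrier is measured from the reactant at its lowest located minimum. The two barriers can now stand side by side. Going from the Z-alkene path to the E-alkene path lowers the barrier in electronic energy above the reactant at its lowest located minimum at ωB97M-V/def2-TZVP//B3LYP-D3(BJ)/def2-SVP in the gas phase by 3.9 kcal/mol, from 32.5 kcal/mol to 28.6 kcal/mol. On these barriers, the E-alkene path is favoured over the Z-alkene path, of the paths computed.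

The next question concerns the saddle points themselves, and the two carbons that are parting company there. How do the two transition states compare at the breaking bond? The two paths are about the same in the C5-C3 distance, the charge on C5 and the charge on C3, all at the transition state.

The products remain to be placed. Turning to the two ends of each path, the reaction energy in electronic energy between the reactant and the product, each at its lowest located minimum at ωB97M-V/def2-TZVP//B3LYP-D3(BJ)/def2-SVP in the gas phase on the E-alkene path, 1.9 kcal/mol, is higher than that on the Z-alkene path, 0.8 kcal/mol.

The reader can set one further pair beside the gap given above, the barriers from the geometry optimisations themselves: the barrier in electronic energy above the reactant at its lowest located minimum at B3LYP-D3(BJ)/def2-SVP in the gas phase on the E-alkene path, 25.6 kcal/mol, is lower than that on the Z-alkene path, 29.6 kcal/mol.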